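`C/[N:3]=[CH:7]/[CH:6]=[CH:5]\[O:2][Si:9](C)(C)C1CC1`

What is the barrier of the step below, and how far does its number move with the level of theory and the medium?

The bond to be made is N3-Si9 and the bond to be broken is O2-Si9, in the step `C/[N:3]=[CH:7]/[CH:6]=[CH:5]\[O:2][Si:9](C)(C)C1CC1>>C[N:3](/[CH:7]=[CH:6]\[CH:5]=[O:2])[Si:9](C)(C)C1CC1`. The silicon carries two methyl groups and a cyclopropyl group, and these stay on it from one side of the arrow to the other. O2 and N3 are the two ends of a chain of five atoms, O2, C5, C6, C7 and N3, and the silicon passes from the one end to the other. The chain changes its drawn bonds as well: C5-O2 rises to a double bond, C6-C5 drops to a single bond, C7-C6 rises to a double bond and N3-C7 drops to a single bond. The methyl group on N3 stays where it is, and the product is an open chain with a carbonyl end at C5. As drawn, from left to right, this step is a 1,5-shift of a silyl group from oxygen to nitrogen.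

Three questions are open. How high does the saddle point stand above the reactant? How much does that number move when the same geometries are taken to other levels? And what happens to it in a continuum medium?

Energies are given in electronic energy at ωB97M-V/def2-TZVP//B3LYP-D3(BJ)/def2-SVP in the gas phase, unless something else is named, and a barrier is counted from the reactant at its lowest located minimum. On that convention the step has a barrier in electronic energy above the reactant at its lowest located minimum at ωB97M-V/def2-TZVP//B3LYP-D3(BJ)/def2-SVP in the gas phase that comes to 13.0 kcal/mol.

For the second question the structures stay as they are: on the geometries optimised at B3LYP-D3(BJ)/def2-SVP, the saddle point's and those of the minima on both sides, the barrier in electronic energy above the reactant at its lowest located minimum in the gas phase comes to 10.6 kcal/mol at B3LYP-D3(BJ)/def2-SVP, 14.0 kcal/mol at M06-2X/def2-TZVP, 12.3 kcal/mol at PBE0-D3(BJ)/def2-TZVP, 10.9 kcal/mol at ωB97X-D/def2-SVP and 13.0 kcal/mol at ωB97M-V/def2-TZVP. Each of these can be read against the level that produced the geometries. Taking them one at a time, going from B3LYP-D3(BJ)/def2-SVP to M06-2X/def2-TZVP//B3LYP-D3(BJ)/def2-SVP, in electronic energy in the gas phase, raises the barrier, counted from the reactant at its lowest located minimum, by 3.4 kcal/mol. In the same comparison, going from B3LYP-D3(BJ)/def2-SVP to PBE0-D3(BJ)/def2-TZVP//B3LYP-D3(BJ)/def2-SVP, in electronic energy in the gas phase, raises the barrier, counted from the reactant at its lowest located minimum, by 1.7 kcal/mol. And going from B3LYP-D3(BJ)/def2-SVP to ωB97X-D/def2-SVP//B3LYP-D3(BJ)/def2-SVP, in electronic energy in the gas phase, moves the barrier, counted from the reactant at its lowest located minimum, by 0.3 kcal/mol, which counts as about the same.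

Last comes the medium, in four continuum treatments. Going from the gas phase to a conductor-like polarizable continuum model of acetonitrile at B3LYP-D3(BJ)/def2-SVP, in electronic energy, raises the barrier, counted from the reactant at its lowest located minimum, by 1.6 kcal/mol. Next, going from the gas phase to the SMD (solvation model based on density) continuum model of acetonitrile at B3LYP-D3(BJ)/def2-SVP, in electronic energy, raises the barrier, counted from the reactant at its lowest located minimum, by 1.1 kcal/mol. With the other solvent, going from the gas phase to a conductor-like polarizable continuum model of toluene at B3LYP-D3(BJ)/def2-SVP, in electronic energy, moves the barrier, counted from the reactant at its lowest located minimum, by 0.9 kcal/mol, which counts as about the same. Finally, going from the gas phase to the SMD (solvation model based on density) continuum model of toluene at B3LYP-D3(BJ)/def2-SVP, in electronic energy, moves the barrier, counted from the reactant at its lowest located minimum, by 0.1 kcal/mol, which counts as about the same.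

Where does the step lead, once the silicon stands on N3? The path closes with a 0.3 kcal/mol reaction energy in electronic energy between the minima at the two ends of the path at B3LYP-D3(BJ)/def2-SVP in the gas phase. The calculation also gives a 2.0 kcal/mol reaction energy in electronic energy between the minima at the two ends of the path at ωB97M-V/def2-TZVP//B3LYP-D3(BJ)/def2-SVP in the gas phase.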